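Start with what sits around the reacting atoms. The diene `O=C[C:8]([CH:2]=[CH2:9])=[CH2:4]` carries a formyl group on its inner carbon C8, between the two methylene ends C9 and C4. The aldehyde `c1csc([CH:5]=[O:7])c1` has a thiophene ring on C5. In the drawn product `O=C[C:8]1=[CH:2][CH2:9][C@@H:5](c2cccs2)[O:7][CH2:4]1`, C9-C5 forms and C4-O7 forms. C2-C8 rises to a double bond. C9-C2, C8-C4 and C5-O7 each drop to a single bond. The product ring has six members, one of them oxygen, and the formyl group stays next to the new double bond.

The forecaster reasoned that the formyl group drains the diene while the aldehyde partner is itself poor in electrons. It mistakenly thought that nothing in either molecule polarises the approach (in fact C5-O7 is polar and the formyl group makes C4 electrophilic), so it expected a climb above that of an ordinary all-carbon cycloaddition. For the reaction energy the forecaster argued that a strong carbonyl pi bond is given up and that the thiophene would part with its conjugation to C5. It expected a moderate release of energy.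

A word on conventions: energies are given in electronic energy at ωB97M-V/def2-TZVP//B3LYP-D3(BJ)/def2-SVP in the gas phase, unless something else is named, and a barrier is counted from the separated molecules. This step's numbers are for its exo transition state. For this saddle point the calculation gives a barrier in electronic energy above the separated molecules at ωB97M-V/def2-TZVP//B3LYP-D3(BJ)/def2-SVP in the gas phase that comes to 24.9 kcal/mol. On the height, the blind forecast of 27.0 kcal/mol for the barrier in electronic energy above the separated molecules at ωB97M-V/def2-TZVP//B3LYP-D3(BJ)/def2-SVP in the gas phase lies 2.1 kcal/mol over the calculated value. The blind forecast of -18.0 kcal/mol for the reaction energy in electronic energy between the separate, relaxed molecules of the two sides at ωB97M-V/def2-TZVP//B3LYP-D3(BJ)/def2-SVP in the gas phase lies 8.6 kcal/mol over the calculated value.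

That figure is one of several for the same saddle point. As for vibrations, going from electronic energy to electronic energy with zero-point energy at B3LYP-D3(BJ)/def2-SVP in the gas phase raises the barrier, counted from the separated molecules, by 1.5 kcal/mol. Next, going from electronic energy to enthalpy at B3LYP-D3(BJ)/def2-SVP in the gas phase moves the barrier, counted from the separated molecules, by 0.8 kcal/mol, which counts as about the same. The free energy is another matter: going from electronic energy to free energy (harmonic, 1 atm) at B3LYP-D3(BJ)/def2-SVP in the gas phase raises the barrier, counted from the separated molecules, by 14.5 kcal/mol. With the low modes treated separately, the result is a barrier in free energy (low modes after Grimme, 1 atm) above the separated molecules at ωB97M-V/def2-TZVP//B3LYP-D3(BJ)/def2-SVP in the gas phase that comes to 40.3 kcal/mol. The standard state of a free energy for dissolved species is a fixed concentration of one mole per litre in place of a fixed gas pressure. Quoted that way, the same saddle point has a barrier in free energy (low modes after Grimme, 1 M) above the separated molecules at ωB97M-V/def2-TZVP//B3LYP-D3(BJ)/def2-SVP in the gas phase that comes to 38.4 kcal/mol.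

Then the choice of method: on the geometries optimised at B3LYP-D3(BJ)/def2-SVP, the saddle point's and those of the minima on both sides, the barrier in electronic energy above the separated molecules in the gas phase comes to 18.4 kcal/mol at B3LYP-D3(BJ)/def2-SVP, 18.1 kcal/mol at B3LYP-D3(BJ)/6-31G(d), 23.3 kcal/mol at M06-2X/def2-TZVP, 22.8 kcal/mol at ωB97X-D/def2-SVP and 24.9 kcal/mol at ωB97M-V/def2-TZVP.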